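`FC(F)(F)[C:2]1=[C:4](c2ccccc2)[O:5][C:1](=[O:7])[C:10]1=[O:6]>>[O+:7]#[C-:1].FC(F)(F)[C:2]([C:4](c1ccccc1)=[O:5])=[C:10]=[O:6]`

`c1ccc([C:4]2=[C:2](C3OCCO3)[C:10](=[O:6])[C:1](=[O:7])[O:5]2)cc1>>[O+:7]#[C-:1].c1ccc([C:4](=[O:5])[C:2](C2OCCO2)=[C:10]=[O:6])cc1`

As drawn, from left to right, either reaction is a loss of carbon monoxide from a furan-2,3-dione to an alpha-oxoketene.

What stays the same in the trifluoromethyl member and the 1,3-dioxolan-2-yl member is the five-membered ring and the way it opens. The ring runs through C1, O5, C4, C2 and C10. C1 carries O7 as a carbonyl oxygen and is bonded to the ring oxygen O5, C10 carries O6 as a second carbonyl oxygen, and C2 and C4 are joined by the ring's double bond. A phenyl group stands on C4 in both members.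

As drawn, no bond forms. Two bonds break, O5-C1 and C1-C10, and both are bonds of C1, which leaves the ring with O7 as carbon monoxide, drawn with a triple bond between those two atoms. In the open chain that remains, O5-C4 rises to a double bond, C10-C2 rises to a double bond, and C2-C4 drops to a single bond. C4 is now a ketone carbon bearing the phenyl group, and C10 with O6 forms the ketene end.

The one group that is changed stands on C2. In the trifluoromethyl member it is a carbon bearing three fluorines; in the 1,3-dioxolan-2-yl member it is a saturated five-membered ring with two oxygens, attached through the carbon between them. Neither of the breaking bonds touches C2, but C2 is next to C10, whose bond to C1 breaks. The bond from C2 to the group stays intact and passes into the alpha-oxoketene.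

The kind of energy and the medium stay the same throughout: electronic energy, in the gas phase; at 1.0 kcal/mol or less a gap counts as too close to call; each structure is the one optimised at B3LYP-D3(BJ)/def2-SVP, whatever the level of its energy; the zero of both barriers is the reactant at its lowest located minimum.

The trifluoromethyl member comes to a barrier of 31.0 kcal/mol at M06-2X/def2-TZVP, the 1,3-dioxolan-2-yl member to one of 32.5 kcal/mol; between the two lies a gap of 1.5 kcal/mol, the trifluoromethyl member being the lower.

The trifluoromethyl member's barrier stands at 29.7 kcal/mol and the 1,3-dioxolan-2-yl member's at 31.1 kcal/mol at ωB97M-V/def2-TZVP; the gap is 1.4 kcal/mol, and the lower barrier is the trifluoromethyl member's.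

The barriers move by -1.3 kcal/mol for the trifluoromethyl member and by -1.4 kcal/mol for the 1,3-dioxolan-2-yl member between M06-2X/def2-TZVP and ωB97M-V/def2-TZVP; the gap, the 1,3-dioxolan-2-yl member's barrier less the trifluoromethyl member's, goes from +1.5 kcal/mol to +1.4 kcal/mol: a move of 0.1 kcal/mol.

With 345 pairs of 238 reactions of this class counted, a gap moves by 0.2 kcal/mol in the median where a barrier moves by 1.2 kcal/mol (sizes alone), and by 0.6 kcal/mol or less in eight pairs of ten; among the 196 pairs with a called gap at M06-2X/def2-TZVP the order is the same at ωB97M-V/def2-TZVP for 186, the other way round for none and too close to call for 10; this pair is one of those counted.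

When a further pair of the class is taken up, what the gap is at M06-2X/def2-TZVP serves as the estimate at ωB97M-V/def2-TZVP, and eight of ten stay within 0.6 kcal/mol of that; a barrier by itself moves by 1.2 kcal/mol in the median, at least twice as far as a gap (0.2 kcal/mol); the 0.6 kcal/mol comes from the spread of the gaps' moves and says nothing of the error of either level.

This pair's own move of the gap, 0.1 kcal/mol, lies within the 0.6 kcal/mol that covers eight cases of ten; the order of the two holds, with the trifluoromethyl member the lower at M06-2X/def2-TZVP as at ωB97M-V/def2-TZVP.

How often such an estimate holds was counted on some computed cases of the class; for further cases it may hold less often.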